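`CC[N-:5]/[N+:1](C)=[N:6]/C.Br[C:7]#[CH:9]>>CC[N:5]1[N:1](C)[N:6](C)[CH:9]=[C:7]1Br`

`CC[N-:5]/[N+:1](C)=[N:6]/C.C[C:7]#[CH:9]>>CC[N:5]1[N:1](C)[N:6](C)[CH:9]=[C:7]1C`

The two reactions drawn here belong to one class: read from left to right, each is a 1,3-dipolar cycloaddition of an azimine to an alkyne.

The same azimine stands in both reactions: a chain of three nitrogens, N5, N1 and N6. N5 carries the ethyl group and the formal negative charge, N1 carries a methyl group and the formal positive charge, and N6 carries a methyl group and is double-bonded to N1. The partner in each case is a terminal alkyne, with hydrogen on C9 and the triple bond running from C9 to C7. Two new bonds form, the same in both members: N6-C9 and N5-C7. The two ends of the nitrogen chain each take one alkyne carbon, so a ring closes. No drawn bond breaks. N6-N1 drops to a single bond, and C9-C7, triple in the alkyne, is a double bond in the product. The one change sits on C7: the bromo member has a bromine there, the methyl member a methyl group. That group stands directly on an atom of a new bond, the carbon that N5 attaches to. Each product is a neutral five-membered ring of N5, N1, N6, C9 and C7, with the ethyl group and both methyl groups on their nitrogens, hydrogen on C9, and the bromine or methyl group on C7.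

The geometries come from B3LYP-D3(BJ)/def2-SVP for both levels; electronic energy and the gas phase apply to every barrier here; no lower barrier is named where the two lie within 1.0 kcal/mol; either member's barrier starts from the separated molecules.

The bromo member comes to a barrier of 12.2 kcal/mol at B3LYP-D3(BJ)/def2-SVP, the methyl member to one of 23.6 kcal/mol; the gap is 11.4 kcal/mol, and the lower barrier is the bromo member's.

For the bromo member the barrier at B3LYP-D3(BJ)/def2-TZVP is 15.7 kcal/mol, for the methyl member it is 26.6 kcal/mol, a gap of 10.9 kcal/mol with the bromo member as the lower.

Going from B3LYP-D3(BJ)/def2-SVP to B3LYP-D3(BJ)/def2-TZVP, the barrier of the bromo member moves by +3.5 kcal/mol, that of the methyl member by +3.0 kcal/mol; taken as the methyl member's barrier less the bromo member's, the gap is +11.4 kcal/mol at B3LYP-D3(BJ)/def2-SVP and +10.9 kcal/mol at B3LYP-D3(BJ)/def2-TZVP, a move of 0.5 kcal/mol.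

For the 532 pairs counted in this class, which 359 reactions make up, a barrier's move has a median size of 5.1 kcal/mol, a gap's move one of 0.6 kcal/mol, and eight of ten gaps move by no more than 1.4 kcal/mol; counted over the 355 pairs whose gap is called at B3LYP-D3(BJ)/def2-SVP: the same order at B3LYP-D3(BJ)/def2-TZVP in 311, the other order in none, too close to call in 44; this pair is one of those counted.

Should a further pair of this class come up, carry the gap over from B3LYP-D3(BJ)/def2-SVP to B3LYP-D3(BJ)/def2-TZVP unchanged and allow 1.4 kcal/mol, which covers eight cases of ten; a single barrier is another matter: its median move, 5.1 kcal/mol, is at least twice the gap's, 0.6 kcal/mol; the 1.4 kcal/mol comes from the spread of the gaps' moves and says nothing of the error of either level.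

The gap of this pair moves by 0.5 kcal/mol, which lies within the 1.4 kcal/mol that covers eight cases of ten; the pair's order holds: the bromo member has the lower barrier at B3LYP-D3(BJ)/def2-SVP and at B3LYP-D3(BJ)/def2-TZVP.

How often such an estimate holds was counted on some computed cases of the class; for further cases it may hold less often.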